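The drawing, `C[C@@:7]12[CH:1]=[CH:5][C@@H:10]([C:8](=O)[O:2]1)[CH:9]=[C:3]2C(F)(F)F>>C[c:7]1[cH:1][cH:5][cH:10][cH:9][c:3]1C(F)(F)F.O=[C:8]=[O:2]`, puts a methyl group on the bridgehead C7, which also carries the ring oxygen O2. The trifluoromethyl group sits on C3, the next ring carbon, and the other bridgehead, C10, carries a hydrogen and the carbonyl carbon C8. The step drawn here, read from left to right, is a retro-Diels-Alder loss of carbon dioxide from the bicyclic adduct of a 2-pyrone and an alkyne. Two bonds must break, C10-C8 and C7-O2. The bridge then leaves as carbon dioxide, and the six ring carbons remain as a benzene ring with the methyl and trifluoromethyl groups on neighbouring carbons.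

From the structures one would expect a strongly exothermic step. The forecaster reasoned that carbon dioxide is very stable, that the remaining ring gains from becoming aromatic and that leaving the bicycle adds to that gain. The forecaster judged both breaking bonds to be relatively weak. The methyl group on C7 should stabilize positive character as C7-O2 lengthens, and negative character on the other side should spread over the two oxygens. The trifluoromethyl group on C3 might mildly help the release of C10-C8.

Now for real energies: the level is ωB97M-V/def2-TZVP//B3LYP-D3(BJ)/def2-SVP in the gas phase and the energies are given in electronic energy, unless something else is named; a barrier is counted from the reactant at its lowest located minimum. The calculation arrives at a barrier in electronic energy above the reactant at its lowest located minimum at ωB97M-V/def2-TZVP//B3LYP-D3(BJ)/def2-SVP in the gas phase that comes to 17.3 kcal/mol. The blind forecast of 27.0 kcal/mol for the barrier in electronic energy above the reactant at its lowest located minimum at ωB97M-V/def2-TZVP//B3LYP-D3(BJ)/def2-SVP in the gas phase lies 9.7 kcal/mol over the calculated value.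

With zero-point energy in the count, the step shows a barrier in electronic energy with zero-point energy above the reactant at its lowest located minimum at ωB97M-V/def2-TZVP//B3LYP-D3(BJ)/def2-SVP in the gas phase that comes to 15.6 kcal/mol. Enthalpy gives a barrier in enthalpy above the reactant at its lowest located minimum at ωB97M-V/def2-TZVP//B3LYP-D3(BJ)/def2-SVP in the gas phase that comes to 15.9 kcal/mol. Free energy comes next, with a barrier in free energy (harmonic, 1 atm) above the reactant at its lowest located minimum at ωB97M-V/def2-TZVP//B3LYP-D3(BJ)/def2-SVP in the gas phase that comes to 15.3 kcal/mol.

The treatment of low modes after Grimme gives each vibration an entropy between that of a harmonic oscillator and that of a free rotor, closer to the rotor the softer the vibration, while zero-point energy and enthalpy stay harmonic. That treatment gives a barrier in free energy (low modes after Grimme, 1 atm) above the reactant at its lowest located minimum at ωB97M-V/def2-TZVP//B3LYP-D3(BJ)/def2-SVP in the gas phase that comes to 15.3 kcal/mol. The last switch is the standard state, and the harmonic route there gives a barrier in free energy (harmonic, 1 M) above the reactant at its lowest located minimum at ωB97M-V/def2-TZVP//B3LYP-D3(BJ)/def2-SVP in the gas phase that comes to 15.3 kcal/mol. The route after Grimme gives a barrier in free energy (low modes after Grimme, 1 M) above the reactant at its lowest located minimum at ωB97M-V/def2-TZVP//B3LYP-D3(BJ)/def2-SVP in the gas phase that comes to 15.3 kcal/mol.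

Back with bare electronic energy, the count can also start from the end of the path itself, and there the calculation has a barrier in electronic energy above the minimum at the reactant end of the path at ωB97M-V/def2-TZVP//B3LYP-D3(BJ)/def2-SVP in the gas phase that comes to 17.3 kcal/mol.

The step ends at a -45.8 kcal/mol reaction energy in electronic energy between the minima at the two ends of the path at ωB97M-V/def2-TZVP//B3LYP-D3(BJ)/def2-SVP in the gas phase. The path also carries a -52.2 kcal/mol reaction energy in electronic energy between the minima at the two ends of the path at B3LYP-D3(BJ)/def2-SVP in the gas phase. The separate molecules show a -42.3 kcal/mol reaction energy in electronic energy between the separate, relaxed molecules of the two sides at ωB97M-V/def2-TZVP//B3LYP-D3(BJ)/def2-SVP in the gas phase. The blind forecast of -55.0 kcal/mol for the reaction energy in electronic energy between the separate, relaxed molecules of the two sides at ωB97M-V/def2-TZVP//B3LYP-D3(BJ)/def2-SVP in the gas phase lies 12.7 kcal/mol under the calculated value.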